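Student: When someone quotes the barrier of this cycloaddition, which number do they mean?

Tutor: Start with the structures. The dipole is `COC(=O)[CH:5]=[N+:4]=[N-:7]`. Its carbon C5 bears a methyl ester group and one hydrogen, and is joined through N4 to the end nitrogen N7. The other molecule is `CC(=O)[C:1]#[CH:8]`. Its carbon C1 bears an acetyl group, and C8 carries only a hydrogen. C5-C8 forms and N7-C1 forms, and the ring of `COC(=O)[C@H]1C=C(C(C)=O)N=N1` has five atoms.

The forecaster reasoned that C5 would act as the nucleophilic end of the dipole and C8 as the electrophilic end of the ynone. It reasoned that the ester group should blunt the dipole while the acetyl group should make the alkyne more reactive. The forecaster expected heat to be released because pi bonds would be traded for sigma bonds, and it thought that the loss of the dipole's own stabilisation would temper this.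

Now the convention: energies are given in electronic energy at ωB97M-V/def2-TZVP//B3LYP-D3(BJ)/def2-SVP in the gas phase, unless something else is named, and a barrier is counted from the separated molecules. For the saddle point the calculation finds a barrier in electronic energy above the separated molecules at ωB97M-V/def2-TZVP//B3LYP-D3(BJ)/def2-SVP in the gas phase that comes to 14.3 kcal/mol. On the height of the climb, the blind forecast of 13.0 kcal/mol for the barrier in electronic energy above the separated molecules at ωB97M-V/def2-TZVP//B3LYP-D3(BJ)/def2-SVP in the gas phase was 1.3 kcal/mol too low, which counts as a hit. The product side closes with a reaction energy of -51.1 kcal/mol in electronic energy between the separate, relaxed molecules of the two sides at ωB97M-V/def2-TZVP//B3LYP-D3(BJ)/def2-SVP in the gas phase. The blind forecast of -41.0 kcal/mol for the reaction energy in electronic energy between the separate, relaxed molecules of the two sides at ωB97M-V/def2-TZVP//B3LYP-D3(BJ)/def2-SVP in the gas phase was 10.1 kcal/mol too high.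

Next, change the kind of energy and keep the same saddle point. With vibrations included, going from electronic energy to electronic energy with zero-point energy at B3LYP-D3(BJ)/def2-SVP in the gas phase moves the barrier, counted from the separated molecules, by 0.8 kcal/mol, which counts as about the same. The enthalpy of activation is the heat content of the transition state minus that of the starting materials, thermal terms included. For this step, going from electronic energy to enthalpy at B3LYP-D3(BJ)/def2-SVP in the gas phase moves the barrier, counted from the separated molecules, by 0.5 kcal/mol, which counts as about the same. Free energy is another matter: going from electronic energy to free energy (harmonic, 1 atm) at B3LYP-D3(BJ)/def2-SVP in the gas phase raises the barrier, counted from the separated molecules, by 12.5 kcal/mol. Treating the low modes after Grimme, going from electronic energy to free energy (low modes after Grimme, 1 atm) at B3LYP-D3(BJ)/def2-SVP in the gas phase raises the barrier, counted from the separated molecules, by 13.8 kcal/mol. With the harmonic treatment and the other standard state one arrives at a barrier in free energy (harmonic, 1 M) above the separated molecules at ωB97M-V/def2-TZVP//B3LYP-D3(BJ)/def2-SVP in the gas phase that comes to 24.9 kcal/mol.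

Finally, the starting point of the count. The two molecules form a complex on the way to the ring, and from there one obtains a barrier in electronic energy above the complex of the two partners at ωB97M-V/def2-TZVP//B3LYP-D3(BJ)/def2-SVP in the gas phase that comes to 19.7 kcal/mol. At the level of the geometry, counted from the complex of the two partners the barrier in electronic energy at B3LYP-D3(BJ)/def2-SVP in the gas phase is 7.4 kcal/mol higher than counted from the separated molecules. The depth of the complex is no sharp number here: in a double-zeta basis close partners borrow each other's basis functions, and that lowers both the complex and the transition state by a few kcal/mol against the separated molecules.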